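What sits on and next to the reacting atoms can be read straight off the drawing: `[BH3-:7][NH3+:4].c1cncc(C[CH:6]=[O:2])c1>>[BH2:7][NH2:4].c1cncc(C[CH2:6][OH:2])c1`. The left-hand partner is the amine borane `[BH3-:7][NH3+:4]`. Boron B7 and nitrogen N4 are joined by a single bond, and apart from that bond each of them carries three hydrogens and nothing else. B7 has a formal negative charge and N4 a formal positive charge, and these two cancel, leaving the molecule neutral overall. Of the six hydrogens, two move, named here for the atoms they start on: H7 on B7 and H4 on N4. The other four stay in place on both sides of the arrow.

The second partner is the aldehyde `[O:2]=[CH:6]Cc1cccnc1`. Its carbonyl carbon C6 is double-bonded to O2 and also bears one hydrogen and a methylene group. O2 bears nothing but C6. The methylene links C6 to the ring, so C6 stands one carbon away from that ring. The ring is a pyridine with six atoms, five carbons and one nitrogen. One ring carbon stands between the ring nitrogen and the ring carbon that carries the side chain. No bond of the ring changes between the two sides of the arrow, and neither does the bond from the methylene to the ring.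

The step drawn here, read from left to right, is a transfer of two hydrogens from an amine borane to a carbonyl group.

Four bonds form or break, two of each kind. On the boron side, B7-H7 breaks and H7-C6 forms, which takes H7 from boron to the carbonyl carbon. On the nitrogen side, H4-N4 breaks and H4-O2 forms, which takes H4 from nitrogen to the carbonyl oxygen. Both transfers belong to the same step as drawn. C6-O2 drops to a single bond. The products are `[BH2:7][NH2:4]` and `[OH:2][CH2:6]Cc1cccnc1`. In the first, B7 and N4 are still bonded to each other, each now has two hydrogens, and neither has a formal charge. The second is an alcohol: C6 bears two hydrogens and the methylene, and O2 bears the former H4.

How far a bond has come means the share that it has made of its change in Wiberg bond order between the path's two ends; energies are electronic, at B3LYP-D3(BJ)/def2-SVP, in the gas phase, counted from the complex of the two partners.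

The barrier comes to 9.0 kcal/mol, the reaction energy to -18.7 kcal/mol.

The saddle point has H4-O2 at 1.37 Å (bond order 0.28), H7-C6 at 1.38 Å (bond order 0.43), H4-N4 at 1.15 Å (bond order 0.61) and B7-H7 at 1.38 Å (bond order 0.50).

The 97 steps of its class, computed alike, have a median of 38% for how far the four forming and breaking bonds have come at the saddle point, and eight of ten lie between 35% and 41%; here it is 38% on the mean: this step lies inside that span.

Cut in two at their median reaction energy, -15.3 kcal/mol, these steps part so: the more downhill half has its saddle points at a median of 38%, the other half at 39%: in this class the two halves do not part clearly; this step is of the more downhill half.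

Its class beside two others computed alike, in the order of their median reaction energies; each gives that median and the median of how far the bonds have come at the saddle points: 166 steps of the kind an intramolecular Diels-Alder reaction: -36.3 kcal/mol, 35%; this step's own class, 97 steps: -15.3 kcal/mol, 38%; 508 steps of the kind a [1,5]-sigmatropic hydrogen shift: -3.4 kcal/mol, 49%.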